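The forecaster could see the two drawn structures, the bonds that change, and nothing else: no energy, no distance, no optimised geometry. The starting material is `[H]/N=N/C(C)C(C)N` and the product is `[H]/N=C/C(C)N(C)N`; with the reacting atoms labelled, the step is `[H]/[N:3]=[N:5]/C(C)[CH:9]([NH2:7])[CH3:6]>>[H]/[N:7]=[CH:9]/C(C)[N:5]([NH2:3])[CH3:6]`. Read off the drawings, the methyl carbon C6 leaves C9 and ends up on N5, while H7 leaves the amino nitrogen N7 and ends up on the terminal nitrogen N3. Two bonds form and two break. C9-N7 rises to a double bond, and N5-N3 drops to a single bond.

The forecaster reasoned that both transfers would happen in a single event, with no intermediate between them. It thought that a saturated methyl group should be a poor migrating group, and that C9-C6 would have to stretch a long way before the new bond to N5 could repay anything. The hydrogen transfer was thought to be cheap by itself, but the forecaster argued that coupling it to the methyl shift would force both to be partly done at the same point. From this it expected a barrier set mainly by the methyl migration. The forecaster pictured the methyl carbon roughly midway between C9 and N5, and it expected H7 to be shared between its two nitrogens in the same way. The forecaster judged that the reaction would lean neither way in energy, and it concluded that the transition state should be central.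

Now to the optimised saddle point, where the reacting atoms form a ring of six. It has a single imaginary frequency of 442i cm-1. The methyl carbon comes up for inspection at once, and the geometry shows a C9-C6 distance of 1.54 Å at the reactant end of the path against a C9-C6 distance of 2.43 Å at the transition state. The forecast of 2.10 Å for C9-C6 came out 0.33 Å too short. On the other side of the methyl group stands a C6-N5 distance of 2.06 Å. For the hydrogen, the structure has an N7-H7 distance of 1.06 Å and an N3-H7 distance of 1.81 Å. On that forming bond to hydrogen, the forecast of 1.30 Å for N3-H7 came out 0.51 Å too short.

What the climb costs is the next question, and a convention is needed for it: barriers are counted from the minimum at the reactant end of the path; unless something else is named they are given in electronic energy, in the gas phase, at M06-2X/def2-TZVP//B3LYP-D3(BJ)/def2-SVP. The calculation gives a barrier in electronic energy above the minimum at the reactant end of the path at B3LYP-D3(BJ)/def2-SVP in the gas phase that comes to 64.7 kcal/mol. A second functional on the same geometries yields a barrier in electronic energy above the minimum at the reactant end of the path at ωB97M-V/def2-TZVP//B3LYP-D3(BJ)/def2-SVP in the gas phase that comes to 75.9 kcal/mol. The reference value is a barrier in electronic energy above the minimum at the reactant end of the path at M06-2X/def2-TZVP//B3LYP-D3(BJ)/def2-SVP in the gas phase that comes to 75.2 kcal/mol. The blind forecast of 65.0 kcal/mol for the barrier in electronic energy above the minimum at the reactant end of the path at M06-2X/def2-TZVP//B3LYP-D3(BJ)/def2-SVP in the gas phase came out 10.2 kcal/mol too low.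

How far each bond has come at the top remains to be asked. For this, bond orders are Wiberg bond orders in the IAO basis and charges are IAO charges, at B3LYP-D3(BJ)/def2-SVP. Around the methyl group, C9-C6 has made 72% of its change in bond order at the transition state, and C6-N5 has made 47% of its change in bond order. For the hydrogen, N7-H7 has made 15% of its change in bond order, and N3-H7 has made 13% of its change in bond order. As an overall figure, on average the four forming and breaking bonds stand at 37% of their change in bond order. As for where the saddle point lies, the blind forecast that the transition state would be central does not hold: the transition state is early.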